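A: Start with what surrounds the metal in this complex: `[Cu:7]<-1([B:6]2[O:4]CCO2)(<-[CH:2](COC(c2c(NC([C@@H]3CCC[NH:1]3)=O)scc2)=O)=[CH2:5]1)<-[C:3]1N(c2c(C)cccc2C)C=CN1c1c(cccc1C)C>>[Cu:7](<-[C:3]1N(c2c(cccc2C)C)C=CN1c1c(C)cccc1C)[C@H:2](COC(c1c(NC([C@H]2[NH:1]CCC2)=O)scc1)=O)[CH2:5][B:6]1[O:4]CCO1`.

B: The ligands of Cu7 at the start include a dixylyl imidazolylidene carbene and a boryl group. An arrow marks a ligand atom that lends electrons to the metal, and neighbouring carbons with arrows are held side-on as one unit.

A: C3 is the carbene carbon, flanked by the ring nitrogens, and B6 sits in a dioxaborolane ring that also holds O4. The remaining partner is the terminal alkene C2-C5. C2 carries a side chain ending in a thiophene ester with a prolinamide on the ring, and the prolinamide's ring nitrogen holds H1.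

B: The step is the shift of a boryl group from copper to the end carbon of a bound alkene.

A: By the drawing, C5-B6 forms, and Cu7-B6 and Cu7-C5 break. In the end drawing, Cu7 holds C2 and C3, and C2 is a stereocentre.

B: How were the geometries and energies obtained?

A: Both energies and geometries come from OrbMol v2 (a neural network potential); OrbMol v2 imitates ωB97M-V/def2-TZVPD, and a small network taught at that level on like steps corrected both geometries and energies.

B: Does the other orientation of the alkene enter here?

A: The drawing set the direction of addition, the calculation did not choose it, and the direction with Cu7 on C5 is not covered here.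

B: And the ester, the amide and the thiophene?

A: No other reactive group of the molecule was examined.

B: Which spin state applies?

A: The complex was computed as a singlet at all three points.

B: Take the boron first. Does it leave the metal on the way up?

A: Cu7-B6 is 2.04 Å both in the starting form and at the top of the barrier.

B: And the end carbon, does it stay on copper?

A: Cu7-C5 measures 1.97 Å at the top of the barrier, against 2.02 Å in the starting form and 2.99 Å in the final form.

B: What happens inside the alkene?

A: C2-C5 moves from 1.39 Å in the starting form to 1.48 Å at the top of the barrier and to 1.56 Å in the final form.

B: How does the metal hold the inner carbon and the carbene?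

A: Cu7-C2 moves from 2.10 Å in the starting form to 2.01 Å at the top of the barrier and to 1.96 Å in the final form. Cu7-C3 comes to 1.89 Å at the top of the barrier, against 1.96 Å in the starting form and 1.93 Å in the final form.

B: How long is the new bond?

A: In the final form C5-B6 stands at 1.55 Å. No length is given for C5-B6 at the saddle point, where the method is less certain.

B: Does the prolinamide hydrogen reach the boron ring?

A: The contact H1···O4 is 2.1 Å in the starting form, 2.1 Å at the top of the barrier and 2.4 Å in the final form.

B: Now the energies.

A: Barriers count from the starting form, as gas-phase electronic energy.

B: The step needs a climb of 10.4 kcal/mol to the saddle point. The barrier belongs to a single initial conformer.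

A: Counted from the start, the final form is 19.6 kcal/mol lower.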